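I read the drawing and nothing else for now. The methoxymethyl member is `C[C:9](=[CH2:3])[C:5](F)=[CH2:2].COCC[CH:4]=[O:7]>>COCC[C@@H:4]1[CH2:3][C:9](C)=[C:5](F)[CH2:2][O:7]1`. The fluoro member keeps that diene and takes the aldehyde `O=CCF` as its partner.

The diene has a methyl group on C9 and a fluorine on C5. Its end carbons are C2 and C3. C4 is the aldehyde carbon and O7 is its oxygen. I see two bonds to make: C3-C4 forms and C2-O7 forms. C4-O7 drops to a single bond, C3-C9 drops to a single bond, C5-C2 drops to a single bond, and C9-C5 rises to a double bond. The new ring has six atoms. The path I follow is the endo one.

Now the one change. It sits on the carbon next to C4. That carbon carries a methoxymethyl group in one member and a fluorine in the other. The reacting atoms themselves stay the same in both.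

The forecaster reasoned that the electrophilicity of the carbonyl carbon would govern the barrier. The forecaster reasoned that a fluorine one carbon from C4 would pull density off C4. It expected the ether oxygen of the other member to sit too far away for such a pull; that aldehyde should behave like a plain aliphatic one. The forecaster concluded that the fluoro member would have the lower barrier, and it guessed a definite gap between the two.

Here the level is ωB97M-V/def2-TZVP//B3LYP-D3(BJ)/def2-SVP in the gas phase, energies are told in electronic energy and a barrier is measured from the separated molecules, save where something else is named. The blind forecast that the fluoro member would have the lower barrier holds: the barrier in electronic energy above the separated molecules at ωB97M-V/def2-TZVP//B3LYP-D3(BJ)/def2-SVP in the gas phase for the methoxymethyl member, 29.4 kcal/mol, is higher than that for the fluoro member, 23.9 kcal/mol. As for the size, the blind forecast of 2.5 kcal/mol for the gap by which the fluoro member would lie below the other, both barriers taken in electronic energy above the separated molecules at ωB97M-V/def2-TZVP//B3LYP-D3(BJ)/def2-SVP in the gas phase, came out 3.0 kcal/mol too small. I fix the difference between the members: the barrier in electronic energy above the separated molecules at ωB97M-V/def2-TZVP//B3LYP-D3(BJ)/def2-SVP in the gas phase of the methoxymethyl member lies 5.5 kcal/mol above that of the fluoro member.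

I commit to that figure and go to the saddle points. I take the bonds one at a time. By bond order is meant the Wiberg bond order in the IAO basis, at B3LYP-D3(BJ)/def2-SVP.

The group stands beside C4. The next bond to ask about is C3-C4. The methoxymethyl member shows C3-C4 at 1.98 Å and C2-O7 at 2.08 Å at the transition state of the methoxymethyl member, and the fluoro member shows C3-C4 at 1.97 Å and C2-O7 at 2.14 Å at the transition state of the fluoro member. The two members are about the same in the C3-C4 distance, the mean share of their change in bond order that the two forming bonds have made and the synchronicity, all at the transition state.

That leaves the bond at the other end of the ring. For the oxygen end, C2-O7 at the transition state of the fluoro member, 2.14 Å, is longer than that bond at the transition state of the methoxymethyl member, 2.08 Å.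

Each member's own pair of forming bonds comes now. At the transition state of the methoxymethyl member, C3-C4 is further along than C2-O7, and C3-C4 is further along than C2-O7 at the transition state of the fluoro member. And the place on the path? The transition state is central in both members.

Where does the step end? The reaction energy in electronic energy between the separate, relaxed molecules of the two sides at ωB97M-V/def2-TZVP//B3LYP-D3(BJ)/def2-SVP in the gas phase for the fluoro member, -29.1 kcal/mol, is lower than that for the methoxymethyl member, -26.2 kcal/mol.

I check the barriers one more time, now from the geometry's own method. The barrier in electronic energy above the separated molecules at B3LYP-D3(BJ)/def2-SVP in the gas phase for the fluoro member, 16.7 kcal/mol, is lower than that for the methoxymethyl member, 23.9 kcal/mol.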